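`C[CH:4]=[CH2:3].C=[CH:8][NH:6]N`

One change only: the group on C8 is hydrogen in `C=CNN` and methyl in `C=C(C)NN`. The other reactant, `C=CC`, is the same in both members. The labelled reaction of the hydrogen member is `C[CH:4]=[CH2:3].C=[CH:8][NH:6]N>>C=[CH:8][CH2:3][C@H:4](C)[NH:6]N`, that of the methyl member `C[CH:4]=[CH2:3].C=[C:8](C)[NH:6]N>>C=[C:8](C)[CH2:3][CH:4](C)[NH:6]N`.

Where does the varied group sit? Directly on a reacting atom. In the reactant C8 is bonded to N6. In the product it is bonded to C3, and N6 is bonded to C4. Reading the drawings: C3-C8 forms, C4-N6 forms, N6-C8 breaks, and C4-C3 drops to a single bond. The reacting atoms C3, C4, N6 and C8 form a ring of four atoms at the transition state.

Questions to keep open. How high is the barrier in each member? Which bonds at C8 respond to the methyl group? Does the charge on C8 change?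

Conventions for my later self: what follows is electronic energy at B3LYP-D3/TZVP in the gas phase wherever nothing else is named, with each barrier counted from the separate reactants, each as the data set optimised it on its own. The energies are the RGD1 data set's own, at B3LYP-D3/TZVP; the set assigned each saddle point to its reaction with a trained classifier and reports no path followed from any of them at a DFT level; bond orders and charges are ours, at B3LYP-D3(BJ)/def2-SVP on the data set's geometries.

On the barrier, the calculation finds that from the hydrogen member to the methyl member the barrier in electronic energy at B3LYP-D3/TZVP in the gas phase (above the separate reactants, each as the data set optimised it on its own) goes up by 1.5 kcal/mol, from 55.9 kcal/mol to 57.4 kcal/mol.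

Now the two saddle points, bond by bond. The methyl group stands on C8. The bond to ask about next is the new carbon-carbon one: C3-C8 at the transition state of the hydrogen member, 2.22 Å, is shorter than C8-C3 at the transition state of the methyl member, 2.26 Å. The other bond at C8 is the one to nitrogen: N6-C8 at the transition state of the hydrogen member, 1.50 Å, and that bond at the transition state of the methyl member, 1.51 Å, are about the same. Then the new bond at N6, away from the varied position: C4-N6 at the transition state of the hydrogen member, 1.61 Å, and N6-C4 at the transition state of the methyl member, 1.62 Å, are about the same.

How far has each bond come? A note on definitions: the bond orders are of Wiberg's kind, in the IAO basis and the charges are IAO charges, at B3LYP-D3(BJ)/def2-SVP on the data set's geometries. For the hydrogen case, at the transition state of the hydrogen member, C4-N6 is further along than C3-C8, and at the transition state of the hydrogen member, N6-C8 is less advanced than C4-N6. For the methyl case, at the transition state of the methyl member, C8-C3 is less advanced than N6-C4, and at the transition state of the methyl member, N6-C8 is less advanced than N6-C4. As to position, the transition state is central in both members.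

Charges on the four ring atoms, beginning at the substituted carbon: the charge on C8 at the transition state of the hydrogen member, -0.05 e, is more negative than that at the transition state of the methyl member, 0.11 e. On its new bonding partner, the charge on C3 at the transition state of the hydrogen member, -0.53 e, and that at the transition state of the methyl member, -0.55 e, are about the same. On nitrogen, the charge on N6 at the transition state of the hydrogen member, -0.02 e, and that at the transition state of the methyl member, -0.03 e, are about the same. On the carbon that takes up the nitrogen, the charge on C4 at the transition state of the hydrogen member, 0.02 e, and that at the transition state of the methyl member, 0.02 e, are about the same.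

What about the product side? The computed result is that the reaction energy in electronic energy at B3LYP-D3/TZVP in the gas phase (between the molecules of the two sides, each as the data set optimised it on its own) for the hydrogen member, -18.5 kcal/mol, and that for the methyl member, -19.4 kcal/mol, are about the same.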